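Start with the ring of atoms in which the bonds change, here in `CC(=O)[N-:3]/[N+:5](C)=[N:8]/C.CO[CH:7]=[CH2:1]>>CO[C@@H:7]1[N:3](C(C)=O)[N:5](C)[N:8](C)[CH2:1]1`: at the transition state of this step N3, N5, N8, C1 and C7 form a ring of five atoms, and its shape is exo.

What do you have on the left of the arrow? You have `C/[N:8]=[N+:5](\C)[N-:3]C(C)=O`, three nitrogens in a row. N3 carries the acetyl group and a formal negative charge. N5, in the middle, carries a methyl group and a formal positive charge. N8 carries the other methyl group and is joined to N5 by a double bond. The second partner is `[CH2:1]=[CH:7]OC`, methyl vinyl ether. C7 bears the methoxy group and one hydrogen, C1 is the methylene end, and a double bond joins the two.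

Now read across to the right. What is new in `CO[C@H:7]1[CH2:1][N:8](C)[N:5](C)[N:3]1C(C)=O`? Two bonds form in the same step, N8-C1 and N3-C7. So each end of the nitrogen row takes one carbon: N3 takes C7, the carbon with the methoxy group, and N8 takes C1, the methylene end. And the double bonds? N8-N5 drops to a single bond, and C1-C7 drops to a single bond. Walk round the product and you meet C7, N3, N5, N8, C1 and then C7 again, a ring of five atoms with three nitrogens side by side and two carbons. Each nitrogen keeps its substituent, the acetyl group on N3 and a methyl group on each of N5 and N8. The product is neutral at every atom as drawn, and C7 is a stereocentre.

How high is the barrier to this step?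

Each number in a solvent rests on single points at the gas-phase geometries, in electronic energy at B3LYP-D3(BJ)/def2-SVP, and is set against the gas phase; the barrier is counted from the complex of the two partners; up to 0.5 kcal/mol counts as about the same. For this step the calculation gives a barrier of 14.6 kcal/mol in the gas phase. In the conductor-like model acetonitrile raises the barrier by 0.6 kcal/mol and toluene raises it by 0.3 kcal/mol: the second counts as about the same as in the gas phase. In SMD acetonitrile raises the barrier by 0.5 kcal/mol and toluene lowers it by 0.2 kcal/mol: both count as about the same as in the gas phase. The conductor-like model and SMD lie within 0.5 kcal/mol of each other in the barrier, for each solvent. The methoxy group stays on C7 from the start of the step to its end. By charge is meant the IAO charge. The labelled atoms are the nitrogens N3, N5 and N8 of `C/[N:8]=[N+:5](\C)[N-:3]C(C)=O` and the carbons C7 and C1 of `[CH2:1]=[CH:7]OC`: N8-C1 and N3-C7 form, N8-N5 and C1-C7 each drop to a single bond, and N5-N3 is drawn single on both sides of the arrow. The labelled atoms bear 0.29 e less charge, whatever its sign, at the transition state than at the reactant end of the path. In every 100 steps computed alike whose labelled atoms bear over 0.10 e less charge, signs aside, at the transition state, acetonitrile in the conductor-like model lowers the barrier in 31, raises it in 33 and leaves it about the same in 36: this step belongs to the 33 with the higher barrier; in SMD acetonitrile leaves this step's barrier about the same.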